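Two reactions to keep on file: the 4-bromophenyl member, `C[C:5]([CH3:10])=[C:7](C)[CH-:8][N+:3]#[C:6]c1ccc(Br)cc1>>C[C:5](=[CH2:10])/[C:7](C)=[CH:8]\[N:3]=[CH:6]\c1ccc(Br)cc1`, and the pentafluorophenyl member, `C[C:5]([CH3:10])=[C:7](C)[CH-:8][N+:3]#[C:6]c1c(F)c(F)c(F)c(F)c1F>>C[C:5](=[CH2:10])/[C:7](C)=[CH:8]\[N:3]=[CH:6]\c1c(F)c(F)c(F)c(F)c1F`.

Each of the two reactions drawn here, read from left to right, is a [1,6] shift of hydrogen from a methyl group, cis to the dipole on the far carbon of the vinyl group, to the nitrile carbon of a C-vinyl nitrile ylide, giving a 2-azatriene.

Same in both: the reacting skeleton, a chain of six atoms running C10, C5, C7, C8, N3, C6. Each reactant is a nitrile ylide. C6 is the nitrile carbon, N3 carries the formal plus charge, and C8, which bears one hydrogen, carries the formal minus charge. C8 is bonded to C7, and C7 is double-bonded to C5; that pair is the vinyl group. C7 has one methyl group and C5 has two. C10 is the carbon of the methyl group on C5 that reacts, and H10 is the hydrogen it hands over. Two bonds change hands as drawn: H10-C10 breaks and H10-C6 forms. Along the chain, C10-C5 rises to a double bond, C5-C7 drops to a single bond and C7-C8 rises to a double bond. The carbon-nitrogen triple bond at the nitrile carbon is drawn as a double bond in the product.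

The one thing that differs is the aryl group on C6, and C6 is an atom that gains a bond in this step. In the 4-bromophenyl member, that ring has bromine opposite the point of attachment. In the pentafluorophenyl member, fluorine stands on each of the other five ring positions. Each product is a neutral open chain with no formal charges: C10 is now a methylene end, and C6 carries the former H10 and the aryl group.

The two barriers have the same kind of zero: the reactant at its lowest located minimum; no structure is optimised anew in the solvent model: the geometries are the gas-phase ones; no lower barrier is named where the two lie within 1.0 kcal/mol; electronic energy and the level B3LYP-D3(BJ)/def2-SVP apply to every barrier here.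

In the gas phase one finds a barrier of 11.5 kcal/mol for the 4-bromophenyl member and of 10.8 kcal/mol for the pentafluorophenyl member: the two lie 0.7 kcal/mol apart, too close to call.

The barriers in a conductor-like polarizable continuum model of acetonitrile are 12.7 kcal/mol for the 4-bromophenyl member and 11.4 kcal/mol for the pentafluorophenyl member; the gap is 1.3 kcal/mol, and the lower barrier is the pentafluorophenyl member's.

The 4-bromophenyl member's barrier moves by +1.2 kcal/mol from the gas phase to the conductor-like model of acetonitrile, the pentafluorophenyl member's by +0.6 kcal/mol: the gap (the pentafluorophenyl member's barrier less the 4-bromophenyl member's) goes from -0.7 kcal/mol to -1.3 kcal/mol and so moves by 0.6 kcal/mol.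

Over 123 counted pairs, made of 113 reactions of this class, a single barrier moves by a median of 1.1 kcal/mol, the gap of a pair by a median of 0.2 kcal/mol, signs left aside; eight of ten gaps stay within 0.6 kcal/mol; of the 40 pairs whose gap is called in the gas phase, the order in the conductor-like model of acetonitrile is the same in 33, the reverse in none and too close to call in 7; this pair is one of those counted.

Turning to a further pair of the class, take the gap in the gas phase as the estimate of the gap in the conductor-like model of acetonitrile, usually to within 0.6 kcal/mol; the barriers themselves move at least twice as far: 1.1 kcal/mol in the median against 0.2 kcal/mol; these numbers are on the change of medium alone, not on how true the continuum model is.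

For this pair the gap's move is 0.6 kcal/mol: within the 0.6 kcal/mol that covers eight cases of ten; the order of the two is too close to call in the gas phase and called in the conductor-like model of acetonitrile, with the pentafluorophenyl member the lower.

How often such an estimate holds was counted on some computed cases of the class; for further cases it may hold less often.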